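The structures as drawn, `C/[N+:2]([O-:1])=[CH:9]/c1cccc(Cl)c1.C[C:4]#[C:8]C(F)F>>C[N:2]1[O:1][C:8](C(F)F)=[C:4](C)[C@@H:9]1c1cccc(Cl)c1`, place a methyl group and the oxygen O1 on N2, which bears the formal positive charge while O1 bears the negative one. C9, joined to N2 by a double bond, carries one hydrogen and a chlorophenyl ring with the chlorine in the meta position. The other reactant is an alkyne whose two carbons carry different groups: C4 has a methyl group and C8 a difluoromethyl group. In the product, O1 is bonded to C8, the carbon with the difluoromethyl group, and C9 is bonded to C4, the carbon with the methyl group. Two bonds form, C9-C4 and O1-C8, and they close a ring of five atoms in the product: N2, O1, C8, C4 and C9. C9-N2 drops to a single bond. C4-C8, drawn triple in the alkyne, is drawn double in the product.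

The step drawn here, read from left to right, is a 1,3-dipolar cycloaddition of a nitrone to an alkyne.

The saddle point and the minima on both sides were optimised at B3LYP-D3(BJ)/def2-SVP, and each other level below is a single point on those geometries. How high is the barrier at the geometry's own level, and what separates the minima at the two ends of the path? How far do those figures differ from one level to another?

The setting, unless another is named: electronic energy, B3LYP-D3(BJ)/def2-SVP, the gas phase, with a barrier measured from the complex of the two partners. At the level where the geometries were found, the calculation has a 22.3 kcal/mol barrier at B3LYP-D3(BJ)/def2-SVP in the gas phase, in electronic energy, above the complex of the two partners. For the step as a whole, the figure is a -31.0 kcal/mol reaction energy at B3LYP-D3(BJ)/def2-SVP in the gas phase, in electronic energy, between the minima at the two ends of the path.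

Three single points remain: B3LYP/6-31G(d), whose name begins like that of the geometry's own level, then ωB97X-D/def2-SVP and ωB97M-V/def2-TZVP, whose names begin alike.

The first of these yields a 21.9 kcal/mol barrier at B3LYP/6-31G(d)//B3LYP-D3(BJ)/def2-SVP in the gas phase, in electronic energy, above the complex of the two partners. Its figure for the step as a whole is a -33.2 kcal/mol reaction energy at B3LYP/6-31G(d)//B3LYP-D3(BJ)/def2-SVP in the gas phase, in electronic energy, between the minima at the two ends of the path. In electronic energy in the gas phase, the change from B3LYP-D3(BJ)/def2-SVP to B3LYP/6-31G(d)//B3LYP-D3(BJ)/def2-SVP moves the barrier, counted from the complex of the two partners, by 0.4 kcal/mol: the two values count as about the same.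

The second single point returns a 23.4 kcal/mol barrier at ωB97X-D/def2-SVP//B3LYP-D3(BJ)/def2-SVP in the gas phase, in electronic energy, above the complex of the two partners. Over the whole step it has a -38.6 kcal/mol reaction energy at ωB97X-D/def2-SVP//B3LYP-D3(BJ)/def2-SVP in the gas phase, in electronic energy, between the minima at the two ends of the path. In electronic energy in the gas phase, the change from B3LYP-D3(BJ)/def2-SVP to ωB97X-D/def2-SVP//B3LYP-D3(BJ)/def2-SVP raises the barrier, counted from the complex of the two partners, by 1.1 kcal/mol.

The third single point comes out with a 22.6 kcal/mol barrier at ωB97M-V/def2-TZVP//B3LYP-D3(BJ)/def2-SVP in the gas phase, in electronic energy, above the complex of the two partners. For the step as a whole it stands at a -37.9 kcal/mol reaction energy at ωB97M-V/def2-TZVP//B3LYP-D3(BJ)/def2-SVP in the gas phase, in electronic energy, between the minima at the two ends of the path. In electronic energy in the gas phase, the change from B3LYP-D3(BJ)/def2-SVP to ωB97M-V/def2-TZVP//B3LYP-D3(BJ)/def2-SVP moves the barrier, counted from the complex of the two partners, by 0.3 kcal/mol: the two values count as about the same.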